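On the reacting atoms of `c1ccc([CH:9]=[N+:4]=[N-:1])cc1.FC(F)[C:5]#[CH:3]>>FC(F)[C:5]1=[CH:3][N:1]=[N:4][C@H:9]1c1ccccc1`, a phenyl ring and one hydrogen sit on C9, a difluoromethyl group sits on C5, and one hydrogen sits on C3. The step drawn here, read from left to right, is a 1,3-dipolar cycloaddition of a diazo compound to an alkyne. The left side holds two separate molecules. The first, `[N-:1]=[N+:4]=[CH:9]c1ccccc1`, is phenyldiazomethane: C9 is double-bonded to N4 and N4 is double-bonded to N1, with a formal plus charge on N4 and a formal minus charge on N1. The second, `[CH:3]#[C:5]C(F)F`, is an alkyne with a triple bond between C5 and C3. The right side holds one molecule, `FC(F)[C:5]1=[CH:3][N:1]=[N:4][C@H:9]1c1ccccc1`, with a five-membered ring that runs C5, C3, N1, N4, C9 and back to C5. Two bonds form, C9-C5 and N1-C3. C9-N4 drops to a single bond, and C5-C3 drops to a double bond. The product carries no formal charges. Its ring holds two neighbouring nitrogen atoms and one carbon with four single bonds, C9, which is drawn as a stereocentre with one defined hand.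

The geometries come from B3LYP-D3(BJ)/def2-SVP and stay the same at both levels; each reaction energy is taken between the separate, relaxed molecules of the two sides; electronic energies in the gas phase are used throughout. From B3LYP-D3(BJ)/def2-SVP to B3LYP-D3(BJ)/def2-TZVP this step's reaction energy goes from -54.0 kcal/mol to -47.9 kcal/mol: the reaction energy shifts by +6.1 kcal/mol. Among the 479 steps counted for this class, the same change of level shifts the reaction energy by +5.4 kcal/mol in the median, by +4.5 kcal/mol to +7.5 kcal/mol in eight of ten; this step, one of those counted, lies inside that span. On a further step of the class, add 5.4 kcal/mol to its reaction energy at B3LYP-D3(BJ)/def2-SVP to estimate the one at B3LYP-D3(BJ)/def2-TZVP, with a margin of 2.1 kcal/mol, as far as that span reaches from the median; that margin is on the change of level alone. Worked on this step, -54.0 kcal/mol plus 5.4 kcal/mol makes -48.6 kcal/mol, where B3LYP-D3(BJ)/def2-TZVP gives -47.9 kcal/mol; the two values lie 0.7 kcal/mol apart, inside the margin. B3LYP-D3(BJ)/def2-TZVP puts this step's reaction energy too high: on the same geometries ωB97M-V/def2-TZVP gives -56.8 kcal/mol.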